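The forecaster had before it the drawn structures, the list of bonds that change, and the method to be used; it had no geometry of the saddle point and no energy. The reactant `[H]/[N:3]=[C:7](\C)[NH:4][NH:8][CH:6](C)C` carries an isopropyl group on N8, and N8 is joined through N4 to the amidine carbon C7, which also bears the imine nitrogen N3. The products are `C[C:6](C)=[NH:8]` and `[H]/[N:4]=[C:7](\C)[NH2:3]`. Reading one side against the other, H6-C6 breaks, N4-N8 breaks, and N3-H6 forms. The atoms H6, C6, N8, N4, C7 and N3 can close a ring, and the reacting atoms at the transition state do form a ring of six.

From this the forecaster reasoned that the hydrogen would migrate from carbon to the imine nitrogen while the bond between the two hydrazine nitrogens gives way. It argued that this nitrogen-nitrogen bond should be weak and that its loss should relieve repulsion between neighbouring lone pairs, so that the cleavage would be easier than in an all-carbon chain. Against this, the forecaster reasoned that the chain would have to bend into a ring and that a carbon-hydrogen bond on what it mistook for a non-activated carbon (C6 is in fact α to the nitrogen N8) would have to be given up, and from these two costs it guessed its barrier. The forecaster thought that a weak breaking bond and a basic accepting nitrogen should keep the saddle point from lying close to the products. It pictured a hydrogen about midway between its two partners and a nitrogen-nitrogen bond that would be stretched beyond a single bond yet short of separated fragments. The changes around the ring were expected to develop alongside one another, which would leave the transition state balanced between the two ends of the path.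

The geometry comes first. The optimised structures have H6-C6 at 1.11 Å at the reactant end of the path and H6-C6 at 1.30 Å at the transition state. The forecast of 1.35 Å for H6-C6 is 0.05 Å longer than the calculated value and counts as a hit. On the acceptor side the saddle point shows N3-H6 at 1.35 Å. For the bond between the two nitrogens the calculation finds N4-N8 at 1.40 Å at the reactant end of the path and N4-N8 at 1.88 Å at the transition state. Regarding this distance, the forecast of 1.90 Å for N4-N8 is 0.02 Å longer than the calculated value and counts as a hit.

How far each bond has come is a question of bond orders, and a convention is needed: by bond order is meant the Wiberg bond order in the IAO basis, by charge the IAO charge, at B3LYP-D3(BJ)/def2-SVP. By this count H6-C6 has covered 48% of the way to its product bond order at the transition state, and N3-H6 has covered 45% of the way to its product bond order. For the third bond, N4-N8 has covered 45% of the way to its product bond order. The same analysis yields a synchronicity of 0.98 at the transition state. As to where the saddle point lies on the path, the blind forecast that the transition state would be central holds: this is a central transition state.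

The vibration that carries the system over the saddle point has a single imaginary frequency of 1385i cm-1. Within it, N3-H6 makes up 50% of the stretching of the three forming and breaking bonds in the imaginary mode, and H6-C6 makes up 49% of the stretching of the three forming and breaking bonds in the imaginary mode.

The energies remain, and their convention is this: unless something else is named, an energy here is an electronic energy at M06-2X/def2-TZVP on geometries from B3LYP-D3(BJ)/def2-SVP in the gas phase, and a barrier is counted from the minimum at the reactant end of the path. Between the ends of the path the computed result is a -12.4 kcal/mol reaction energy in electronic energy between the minima at the two ends of the path at M06-2X/def2-TZVP//B3LYP-D3(BJ)/def2-SVP in the gas phase. The climb to the saddle point comes out as a barrier in electronic energy above the minimum at the reactant end of the path at M06-2X/def2-TZVP//B3LYP-D3(BJ)/def2-SVP in the gas phase that comes to 54.5 kcal/mol. The blind forecast of 38.0 kcal/mol for the barrier in electronic energy above the minimum at the reactant end of the path at M06-2X/def2-TZVP//B3LYP-D3(BJ)/def2-SVP in the gas phase lies 16.5 kcal/mol under the calculated value.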